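The bonds that have to be broken in `C/C(Br)=[C:4]1/[CH2:7][C:6](=O)[O:5]1>>CC(Br)=[C:4]=[O:5].O=[C:6]=[CH2:7]` are C7-C4 and C6-O5. As drawn, from left to right, this step is a [2+2] cycloreversion of a 4-alkylidene beta-lactone to two ketenes. The reactant `C/C(Br)=[C:4]1/[CH2:7][C:6](=O)[O:5]1` holds a four-membered ring of three carbons and one oxygen, with the atoms running C4, C7, C6, O5 around it. C6 is the lactone carbonyl carbon: it bears an exocyclic oxygen by a double bond and is joined by single bonds to O5 and C7. C7 is a methylene carbon with two hydrogens and no other substituent. C4 is the alkylidene carbon: besides its single bonds to O5 and C7, it carries an exocyclic double bond to a carbon that bears a bromine atom and a methyl group. That exocyclic double bond stays in place, and so does the carbonyl double bond at C6. Two bonds break and no new connection between atoms forms. C7-C4 and C6-O5 share no atom, so the ring is cut across two opposite sides. The other two sides, C7-C6 and O5-C4, are single bonds in the reactant, and each rises to a double bond. One molecule gives two, each with two cumulated double bonds. In `CC(Br)=[C:4]=[O:5]`, C4 now bears a double bond to O5 beside its double bond to the carbon with bromine and methyl. In `[CH2:7]=[C:6]=O`, C6 now bears a double bond to C7 beside its double bond to the carbonyl oxygen, and C7 is a methylene end. Barriers from the reactant at its lowest located minimum, in electronic energy, in the gas phase, on geometries optimised at B3LYP-D3(BJ)/def2-SVP. Between B3LYP-D3(BJ)/def2-SVP and ωB97M-V/def2-TZVP this step's barrier moves by +2.0 kcal/mol: from 47.2 kcal/mol to 49.2 kcal/mol. That move has a median of +2.0 kcal/mol in its class (54 steps computed alike) and runs from +0.8 kcal/mol to +3.5 kcal/mol in eight of ten: this step lies inside that span. A next step of this class computed alike: its barrier at B3LYP-D3(BJ)/def2-SVP plus the class's median, give or take 1.5 kcal/mol, is what to expect at ωB97M-V/def2-TZVP: it held in eight of ten or more of these steps. For this step too the sum came within the allowance: 49.2 kcal/mol, 0.0 kcal/mol from its barrier at ωB97M-V/def2-TZVP; with nothing added the two barriers lie 2.0 kcal/mol apart; this step is itself among the 54 steps counted.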